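`C[C:7](=[O:8])[C@H:9](C(F)F)[SiH3:3]>>C/[C:7]([O:8][SiH3:3])=[CH:9]\C(F)F` is the difluoromethyl member, and `C[C:7](=[O:8])[C@@H:9](c1ccncc1)[SiH3:3]>>C/[C:7]([O:8][SiH3:3])=[CH:9]\c1ccncc1` is the 4-pyridyl member. The two reactions drawn here belong to one class: read from left to right, each is a 1,3-shift of a silyl group from carbon to oxygen. What stays the same in both reactions is the reacting frame. Each reactant is a ketone: the carbonyl carbon C7 carries a methyl group and a double bond to O8, and its other neighbour, C9, holds one hydrogen and a silyl group bound through Si3. In both reactions the Si3-O8 bond forms and the Si3-C9 bond breaks, while C9-C7 rises to a double bond and C7-O8 drops to a single bond. The one group that differs stands directly on C9, a reacting atom whose bond to Si3 breaks. In the difluoromethyl member this group is a carbon bearing two fluorine atoms and one hydrogen. In the 4-pyridyl member it is a six-membered ring with one nitrogen, attached through the ring carbon opposite that nitrogen. Neither group has a bond that forms or breaks as drawn. Each product is a silyl enol ether, with the silyl group on O8 and the varied group still on C9, which now carries its hydrogen and the double bond to C7. A gap is called only where it is larger than 1.0 kcal/mol; either member's barrier starts from the reactant at its lowest located minimum; each structure is the one optimised at B3LYP-D3(BJ)/def2-SVP, whatever the level of its energy; the kind of energy and the medium stay the same throughout: electronic energy, in the gas phase. At M06-2X/def2-TZVP the barrier is 27.6 kcal/mol for the difluoromethyl member and 23.9 kcal/mol for the 4-pyridyl member: the 4-pyridyl member has the lower one, by 3.7 kcal/mol. At ωB97M-V/def2-TZVP, the difluoromethyl member has a barrier of 26.5 kcal/mol and the 4-pyridyl member one of 23.7 kcal/mol: the two lie 2.8 kcal/mol apart, and the 4-pyridyl member has the lower barrier. The difluoromethyl member's barrier moves by -1.1 kcal/mol from M06-2X/def2-TZVP to ωB97M-V/def2-TZVP, the 4-pyridyl member's by -0.2 kcal/mol; with its sign, as the 4-pyridyl member's barrier less the difluoromethyl member's, the gap reads -3.7 kcal/mol and then -2.8 kcal/mol: a move of 0.9 kcal/mol. Among 196 counted pairs that 185 reactions of the class form, a gap moves by 0.2 kcal/mol in the median where a barrier moves by 0.6 kcal/mol (sizes alone), and by 0.5 kcal/mol or less in eight pairs of ten; where the gap is called at M06-2X/def2-TZVP, in 126 pairs, the order holds at ωB97M-V/def2-TZVP in 118, turns in none and is too close to call in 8; this pair is one of those counted. Should a further pair of this class come up, what the gap is at M06-2X/def2-TZVP serves as the estimate at ωB97M-V/def2-TZVP, and 0.5 kcal/mol is what eight of ten keep within; the barriers themselves move at least twice as far: 0.6 kcal/mol in the median against 0.2 kcal/mol; the 0.5 kcal/mol comes from the spread of the gaps' moves and holds nothing of the error of either level. The gap of this pair moves by 0.9 kcal/mol, which lies beyond the 0.5 kcal/mol of eight in ten; the pair's order holds: the 4-pyridyl member has the lower barrier at M06-2X/def2-TZVP and at ωB97M-V/def2-TZVP.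

How often such an estimate holds was counted on some computed cases of the class; for further cases it may hold less often.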